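`COC[C:8](=[C:3]=[O:7])[C:2](C)=[O:6].CO[C:1]#[CH:10]>>COC[c:8]1[c:3](=[O:7])[cH:10][c:1](OC)[o:6][c:2]1C`

`C[C:2](=[O:6])[C:8](c1cccnc1)=[C:3]=[O:7].CO[C:1]#[CH:10]>>CO[c:1]1[o:6][c:2](C)[c:8](-c2cccnc2)[c:3](=[O:7])[cH:10]1`

As drawn, from left to right, either reaction is a [4+2] cycloaddition of an alpha-oxoketene with an alkyne to a 4H-pyran-4-one.

Both reactions share the alkyne, methoxyacetylene, in which C1 carries the methoxy group and C10 carries the terminal hydrogen. Both also share the reacting frame of the alpha-oxoketene: C8 is doubly bonded to the ketene carbon C3, and C3 is doubly bonded to O7. C8 also bears an acetyl group, whose carbonyl carbon C2 is doubly bonded to O6. The atoms O6, C2, C8 and C3 make up the conjugated chain that adds across the alkyne. Two new bonds form, O6-C1 and C3-C10, and no connection between atoms is lost. C2-C8 rises to a double bond, O6-C2 drops to a single bond, and C8-C3 drops to a single bond. The triple bond C1-C10 becomes a double bond. The one group that is changed stands on C8. In the methoxymethyl member, C8 is bonded to a methylene carbon that bears a methoxy oxygen. In the 3-pyridyl member, C8 is bonded to a carbon of a six-membered ring containing one nitrogen atom. C8 forms no new bond to the alkyne, and it stands next to C3, an atom of the new bond C3-C10. Each product holds a six-membered ring with one oxygen atom in it. In that ring, O6 is bonded to C1 and C2. C1 bears the methoxy group, C10 the hydrogen, C3 the carbonyl oxygen O7, C2 the methyl group and C8 the group that is changed.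

The geometries come from B3LYP-D3(BJ)/def2-SVP for both kinds of energy, the harmonic frequencies from the same level; a barrier means, for both members, the height above the separated molecules; which barrier is the lower is said only for gaps over 1.0 kcal/mol; all barriers here come from one level, B3LYP-D3(BJ)/def2-SVP, in the gas phase; a free energy here means 298.15 K and an ideal gas at 1 atm for every molecule; the free energy, unlike the electronic energy, counts that two separate molecules give up free motion to reach one saddle point. For the methoxymethyl member the barrier in electronic energy is 4.3 kcal/mol, for the 3-pyridyl member it is 5.6 kcal/mol, a gap of 1.3 kcal/mol with the methoxymethyl member as the lower. The barriers in free energy are 18.3 kcal/mol for the methoxymethyl member and 18.6 kcal/mol for the 3-pyridyl member: the two lie 0.3 kcal/mol apart, too close to call. The change from electronic energy to free energy moves the methoxymethyl member's barrier by +14.0 kcal/mol and the 3-pyridyl member's by +13.0 kcal/mol; with its sign, as the 3-pyridyl member's barrier less the methoxymethyl member's, the gap reads +1.3 kcal/mol and then +0.3 kcal/mol: a move of 1.0 kcal/mol. With 301 pairs of 218 reactions of this class counted, a gap moves by 0.5 kcal/mol in the median where a barrier moves by 12.7 kcal/mol (sizes alone), and by 0.8 kcal/mol or less in eight pairs of ten; of the 196 pairs whose gap is called in electronic energy, the order in free energy is the same in 170, the reverse in none and too close to call in 26; this pair is one of those counted. As for a further pair of this class, the gap in electronic energy carries over to free energy as it is, within 0.8 kcal/mol in eight cases of ten; a barrier by itself moves by 12.7 kcal/mol in the median, at least twice as far as a gap (0.5 kcal/mol); what is counted is what the change of the kind of energy does to a pair's gap, not the error of the harmonic treatment. Worked on this pair: a move of 1.0 kcal/mol, beyond the allowance of 0.8 kcal/mol; the methoxymethyl member has the lower barrier in electronic energy; in free energy the two are too close to call.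

How often such an estimate holds was counted on some computed cases of the class; for further cases it may hold less often.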